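`C[C@@:1]12[N:8]=[N:5][C@@H:6]([N:3]=[N:4]1)[C:2](C)=[C:10]2Br`

As drawn, the two bridgehead carbons of the reactant differ in what they carry, C1 bearing a methyl group and C6 a hydrogen, while next to them C10 bears a bromine atom and C2 a methyl group: `C[C@@:1]12[N:8]=[N:5][C@@H:6]([N:3]=[N:4]1)[C:2](C)=[C:10]2Br>>C[c:1]1[n:8][n:5][cH:6][c:2](C)[c:10]1Br.[N:3]#[N:4]`.

The step drawn here, read from left to right, is a retro-Diels-Alder loss of dinitrogen from the bicyclic adduct of an azine and an alkyne.

The reactant is one bicyclic molecule in which three two-atom bridges join C1 to C6: one of the nitrogens N3 and N4, one of the nitrogens N5 and N8, and one of the carbons C2 and C10, each bridge drawn with a double bond. Any two of these bridges close a six-membered ring with C1 and C6. The product side holds two molecules. One is a monocyclic six-membered ring containing C1, C6 and the adjacent nitrogens N5 and N8; the other is dinitrogen, made up of N3 and N4. Two bonds break, C1-N4 and N3-C6, and no bond forms between atoms that are unbonded in the reactant. N4-N3, a double bond in the reactant, is the triple bond of dinitrogen on the product side. In a Kekulé form of the product ring, C1-N8 and C6-N5 rise to double bonds and N5-N8 drops to a single bond. C1-C10 and C6-C2, single bonds in the reactant, gain double-bond character in that ring.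

A single level serves throughout, B3LYP-D3(BJ)/def2-SVP in the gas phase, for geometries and harmonic frequencies too; both reaction energies are taken between the separate, relaxed molecules of the two sides, the reactant side's energy being taken off the product side's; the class is one in which one molecule becomes two; 298.15 K, every species an ideal gas at 1 atm.

The correction of this step is -13.2 kcal/mol: its reaction energy is -60.9 kcal/mol in electronic energy and -74.1 kcal/mol in free energy.

The entropy term alone comes to -12.2 kcal/mol: two molecules move and turn freely where one did, and what was vibration is now free motion; beside the entropy term stands -1.0 kcal/mol of zero-point energy and thermal enthalpy.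

Whatever the class, over 8,144 computed steps in which one molecule becomes two, the largest with 24 non-hydrogen atoms, the corrections have their median at -15.1 kcal/mol; -17.1 kcal/mol to -13.3 kcal/mol holds four in five; for a similar step of a class not counted here: take 15.1 kcal/mol off its electronic reaction energy; margin 2.0 kcal/mol. That margin comes from the steps counted, most of which lose a small molecule, and does not hold for every class: many steps that split a molecule take off about 18 kcal/mol.

Set apart as this class, 44 counted steps show a median correction of -13.4 kcal/mol, with -14.2 kcal/mol to -13.1 kcal/mol for four in five; this step's own correction lies inside that range.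

The reaction energy in free energy of a further step of this class is estimated by its electronic reaction energy less 13.4 kcal/mol, the margin being 0.8 kcal/mol, as far as that range reaches from the median; the two margins come from how far the corrections scatter; the error of the level itself is in neither.

On this step, by the count of molecules alone, -60.9 kcal/mol less 15.1 kcal/mol gives -76.0 kcal/mol, 1.9 kcal/mol from the computed -74.1 kcal/mol: inside the count's margin of 2.0 kcal/mol.

Worked with the class's median, -60.9 kcal/mol less 13.4 kcal/mol comes to -74.3 kcal/mol, 0.2 kcal/mol from the computed -74.1 kcal/mol, inside the class's margin of 0.8 kcal/mol; of the two the class's rule lands nearer.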